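`[NH:7]=[NH+:2][NH-:6].C[C:8]#[CH:5]`

Five atoms make up the ring in which the bonds change: N7, N2 and N6 from one partner, C5 and C8 from the other. Let us write the partners on the board. One is `[NH:7]=[NH+:2][NH-:6]`, an open chain of three nitrogens, each carrying one hydrogen. N7 is joined to N2 by a double bond, N2 bears the formal positive charge, and N6, at the other end of the chain, bears the formal negative charge. The other partner is `C[C:8]#[CH:5]`, with a triple bond between C8, which carries the methyl group, and C5, which carries a hydrogen. The product we draw is `C[C:8]1=[CH:5][NH:7][NH:2][NH:6]1`: the two ends of the nitrogen chain are now tied to the two carbons, and the formal charges are gone.

Now we read off what has to happen. Two bonds form, N7-C5 and N6-C8. N7-N2 drops to a single bond. C5-C8 is drawn as a triple bond in the open partner and as a double bond in the ring. The methyl group ends up on the ring carbon bonded to N6, and C5 keeps its hydrogen, with N7 as its new neighbour. N2 stays in the middle of the chain, with no bond to carbon.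

That leaves us with questions for the board. Does the path run in one stage, or does it pass through an intermediate? Where along the path does the transition state lie, and how high is it? Do the two new bonds change together, or one after the other?

Let us agree on our terms. Barriers are counted from the complex of the two partners; unless something else is named they are given in electronic energy, in the gas phase, at B3LYP-D3(BJ)/def2-SVP. Bond orders are Wiberg bond orders in the IAO basis and charges are IAO charges.

In the calculation we can stop close to the reactant end and lay a ruler across the two gaps, N7 to C5 and N6 to C8, with the energy written beside them. 3% into the stretch of the path in which the bonds change, the electronic energy at B3LYP-D3(BJ)/def2-SVP in the gas phase stands at 6.8 kcal/mol above the complex of the two partners; N7-C5 is 2.54 Å long (bond order 0.07), N6-C8 is 2.59 Å long (0.06).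

Next we walk on to the top of the profile. Where on the path does it lie? The transition state comes at 40% of the stretch of the path in which the bonds change, and judged by how far the bond changes have come, the transition state is early. As for the shape of the whole profile, the path runs in one stage. The climb to that saddle point comes out as a barrier of 18.3 kcal/mol in electronic energy above the complex of the two partners at B3LYP-D3(BJ)/def2-SVP in the gas phase. Beside it we set a barrier of 20.4 kcal/mol in electronic energy above the complex of the two partners at ωB97M-V/def2-TZVP//B3LYP-D3(BJ)/def2-SVP in the gas phase.

What do the two new bonds look like at that top? At the transition state, N7-C5 and N6-C8 are about equally far along. As for the sequence, along the path N7-C5 and N6-C8 change together.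

What remains is the product end, where we lay the ruler across the same two distances once more. 97% into the stretch of the path in which the bonds change, the electronic energy at B3LYP-D3(BJ)/def2-SVP in the gas phase stands at 35.9 kcal/mol below the complex of the two partners; N7-C5 is 1.53 Å long (bond order 1.00), N6-C8 is 1.54 Å long (0.97).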